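Which bonds have to be made and broken in `C[C:3]#[N+:8][CH-:5]/[CH:1]=[C:4](/c1cc(F)cc(F)c1)[CH3:2]>>C/[CH:3]=[N:8]/[CH:5]=[CH:1]\[C:4](c1cc(F)cc(F)c1)=[CH2:2]`? H2-C3 forms and H2-C2 breaks: one hydrogen, H2, passes from the methyl carbon C2 to the nitrile carbon C3.

As drawn, from left to right, this step is a [1,6] shift of hydrogen from a methyl group, cis to the dipole on the far carbon of the vinyl group, to the nitrile carbon of a C-vinyl nitrile ylide, giving a 2-azatriene.

What sits at these atoms in the reactant `C[C:3]#[N+:8][CH-:5]/[CH:1]=[C:4](\[CH3:2])c1cc(F)cc(F)c1`? C3 bears a methyl group and is triple-bonded to N8, which carries the formal positive charge. N8 is bonded to C5, a carbon with one hydrogen and the formal negative charge. C5 is joined by a single bond to C1, and C1 is double-bonded to C4. C4 bears C2, the methyl carbon that holds H2, and a phenyl ring with fluorine at both meta positions. Across the double bond between C1 and C4, this ring stands trans to C5.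

What is new in the product `[CH2:2]=[C:4](/[CH:1]=[CH:5]\[N:8]=[CH:3]\C)c1cc(F)cc(F)c1`? C2-C4 rises to a double bond, which makes C2 a methylene end. C4-C1 drops to a single bond and C1-C5 rises to a double bond, with N8 and C4 cis across it. C3 now bears the former H2 beside its methyl group, and its triple bond to N8 has become a double bond, with H2 cis to C5. The formal charges on N8 and C5 are gone.

Electronic energies in the gas phase, barriers from the reactant at its lowest located minimum; both levels on geometries from B3LYP-D3(BJ)/def2-SVP.

The barrier of this step: 15.2 kcal/mol at B3LYP/def2-SVP; 12.8 kcal/mol at B3LYP-D3(BJ)/def2-SVP; the move, -2.4 kcal/mol. In its class 166 steps are computed alike, median move -1.9 kcal/mol; between -3.2 kcal/mol and -0.7 kcal/mol fall eight of ten moves: this step lies inside that span. Add the class's median to a barrier at B3LYP/def2-SVP: in eight of ten or more of these steps the sum lay within 1.3 kcal/mol of the barrier at B3LYP-D3(BJ)/def2-SVP; on a next step of the class allow for as much. By themselves this step's two barriers differ by 2.4 kcal/mol; the class's median added gives a sum of 13.3 kcal/mol, 0.5 kcal/mol away: within the allowance. This step is itself among the 166 steps counted.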